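In `N#CC[CH2:3][C:8][Cl:6]>>N#CC/[CH:3]=[CH:8]/[Cl:6]`, H3-C8 forms. H3-C3 breaks in the same step. As drawn, from left to right, this step is a 1,2-shift of hydrogen in a singlet carbene. The reactant `N#CC[CH2:3][C:8][Cl:6]` is a carbene: C8 has two bonded neighbours, Cl6 and C3, and carries no hydrogen. C3 bears H3, a second hydrogen and a methylene carbon, and that methylene carbon holds the cyano group. The product `N#CC/[CH:3]=[CH:8]/[Cl:6]` is an open-chain nitrile with a chlorine on an alkene carbon. H3 passes from C3 to C8, which in the product has three bonded neighbours: the former H3, Cl6 and C3. C3-C8 rises to a double bond. On the product side C3 bears one hydrogen and the methylene carbon. Across the double bond, as drawn, Cl6 and the methylene carbon stand trans to each other.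

Reaction energies are differences between the reactant and the product, each at its lowest located minimum; the geometries come from B3LYP-D3(BJ)/def2-SVP and stay the same at both levels; electronic energies in the gas phase are used throughout. At M06-2X/def2-TZVP this step's reaction energy is -60.4 kcal/mol; at ωB97M-V/def2-TZVP it is -58.0 kcal/mol; the shift is +2.4 kcal/mol. Over 117 counted steps of this class, the median shift is +2.5 kcal/mol and eight of ten fall between +1.8 kcal/mol and +3.1 kcal/mol; this step, one of those counted, lies inside that span. With a further step of this class in hand, the estimate of the reaction energy at ωB97M-V/def2-TZVP is the value at M06-2X/def2-TZVP plus 2.5 kcal/mol, with a margin of 0.7 kcal/mol (how far that span reaches from its median); such a margin covers the move from one level to the other and says nothing of the error left at the second. This step by the rule: -60.4 kcal/mol plus 2.5 kcal/mol comes to -57.9 kcal/mol; the value computed at ωB97M-V/def2-TZVP is -58.0 kcal/mol, 0.1 kcal/mol away, inside the margin.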